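Start with what is drawn. The reactant `CCO/[CH:3]=[CH:4]\[CH2:9][O:1][CH:5]=[CH2:6]` is an open chain with two ether oxygens. O1 links the methylene carbon C9 to a vinyl group made of C5 and the terminal methylene C6. On the other side of C9 stands the double bond between C4 and C3, and C3 carries an ethoxy group. The double bond is drawn cis, with the ethoxy group and C9 on the same side. The product `CCO[C@@H:3]([CH2:6][CH:5]=[O:1])[CH:4]=[CH2:9]` is an aldehyde. In it C3 is a stereocentre that bears the ethoxy group, a vinyl group and a methylene carbon that leads to the carbonyl.

Comparing the two drawings gives the bond changes. C6-C3 forms and O1-C9 breaks. C5-O1 rises to a double bond, and C9-C4 rises to a double bond as well. C6-C5 drops to a single bond, and C4-C3 drops to a single bond. The six reacting atoms form a ring of six at the transition state, and here that ring is a boat.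

What would one expect from the structures alone? The forecaster reasoned that the ethoxy group on C3 should steady positive charge there and should bring the barrier down. It reasoned that the boat arrangement should cost something compared with a chair, and it expected the two effects to offset each other in part. The forecaster argued that a donor on the receiving carbon should make the rearrangement dissociative, so that the cleavage of the carbon-oxygen bond would run in front of the carbon-carbon bond formation. The forecaster judged that the saddle point should sit near the middle of the path. It also expected a single pass over one saddle point, with no intermediate on the way.

Now along the path, with two conventions settled beforehand. For the energies, the level is B3LYP-D3(BJ)/def2-SVP in the gas phase and the energies are given in electronic energy, unless something else is named; a barrier is counted from the minimum at the reactant end of the path. For the bonding, bond orders are Wiberg bond orders in the IAO basis.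

The place to look at the start of the stretch is the pair of bonds that close and open the ring: at 4% of the stretch of the path in which the bonds change the electronic energy at B3LYP-D3(BJ)/def2-SVP in the gas phase is 16.8 kcal/mol above the minimum at the reactant end of the path, with C6-C3 at 2.83 Å (bond order 0.02), O1-C9 at 1.56 Å (0.82).

Next, look at the same two bonds at the top of the profile, where at 43% of that stretch the energy is 31.6 kcal/mol, with C6-C3 at 2.51 Å (bond order 0.25), O1-C9 at 2.12 Å (0.29). That is the saddle point itself: the transition state lies at 43% of the stretch of the path in which the bonds change.

How high is the climb? The path's own level gives a barrier in electronic energy above the minimum at the reactant end of the path at B3LYP-D3(BJ)/def2-SVP in the gas phase that comes to 31.6 kcal/mol. A single-point energy on the same geometries yields a barrier in electronic energy above the minimum at the reactant end of the path at ωB97M-V/def2-TZVP//B3LYP-D3(BJ)/def2-SVP in the gas phase that comes to 37.2 kcal/mol. On the height, the blind forecast of 30.0 kcal/mol for the barrier in electronic energy above the minimum at the reactant end of the path at B3LYP-D3(BJ)/def2-SVP in the gas phase came out 1.6 kcal/mol too low, which counts as a hit.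

Do the two bonds change one after the other? The blind forecast that O1-C9 would change before C6-C3 along the path holds: along the path O1-C9 changes before C6-C3. The midpoints of the two changes can be located: O1-C9 reaches half of its change at 30% of the stretch of the path in which the bonds change, and C6-C3 reaches half of its change at 63% of that stretch.

Then the position of the saddle point. The blind forecast that the transition state would be central holds: judged by how far the bond changes have come, the transition state is central.

What remains is the outline of the whole profile: the forecast that the path would run in one stage holds: the path has a single stage.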